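What can be said with certainty before any energy is named? Only what the structures show, so the groups come first. In `C/[N+:8]([O-:9])=[CH:6]/C1CC1`, C6 carries a cyclopropyl ring and one hydrogen and is double-bonded to N8. N8 bears the positive charge, a methyl group and O9, which bears the negative charge. In `COC[CH:3]=[CH2:2]`, the double bond joins C3, which carries the methoxymethyl group, to C2, a methylene end. The whole step as drawn is `C/[N+:8]([O-:9])=[CH:6]/C1CC1.COC[CH:3]=[CH2:2]>>COC[C@H:3]1[C@H:6](C2CC2)[N:8](C)[O:9][CH2:2]1`.

As drawn, from left to right, this step is a 1,3-dipolar cycloaddition of a nitrone to an alkene.

Two bonds form, C6-C3 and O9-C2. C6-N8 drops to a single bond, and so does C3-C2. The drawn product holds a ring of five atoms: C3, C6, N8, O9 and C2.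

At the saddle point the reacting atoms form a ring of five atoms, and its shape is endo. That saddle point and the minima on both sides were optimised at B3LYP-D3(BJ)/def2-SVP in gas phase. Each further level is a single point on those geometries. What has to be known now? How high is the barrier at the level of the geometry, what value stands at each further level, and how far does each value lie from the one at the geometry's own level?

Unless the sentence names something else, read every energy as electronic energy at B3LYP-D3(BJ)/def2-SVP in the gas phase and every barrier as measured from the separated molecules.

The starting value is an 8.3 kcal/mol barrier above the separated molecules, in electronic energy at B3LYP-D3(BJ)/def2-SVP in the gas phase. The next test removes the dispersion term and keeps the basis set. This single point gives an 18.9 kcal/mol barrier above the separated molecules, in electronic energy at B3LYP/def2-SVP//B3LYP-D3(BJ)/def2-SVP in the gas phase. Another test restores the dispersion term and exchanges the basis set. Here the calculation has a 7.6 kcal/mol barrier above the separated molecules, in electronic energy at B3LYP-D3(BJ)/6-31G(d)//B3LYP-D3(BJ)/def2-SVP in the gas phase. The next single point keeps that basis set under another name of level, and it brings an 8.5 kcal/mol barrier above the separated molecules, in electronic energy at M06-2X/6-31G(d)//B3LYP-D3(BJ)/def2-SVP in the gas phase. The final one goes back to the basis set of the geometry, and there the saddle point stands at a 7.1 kcal/mol barrier above the separated molecules, in electronic energy at PBE0-D3(BJ)/def2-SVP//B3LYP-D3(BJ)/def2-SVP in the gas phase.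

What about the far end of the step, the product against the reactants? The geometry's own level gives a reaction energy of -29.4 kcal/mol between the separate, relaxed molecules of the two sides, in electronic energy at B3LYP-D3(BJ)/def2-SVP in the gas phase. The test with the dispersion term removed gives a reaction energy of -21.2 kcal/mol between the separate, relaxed molecules of the two sides, in electronic energy at B3LYP/def2-SVP//B3LYP-D3(BJ)/def2-SVP in the gas phase. The exchanged basis set brings a reaction energy of -30.9 kcal/mol between the separate, relaxed molecules of the two sides, in electronic energy at B3LYP-D3(BJ)/6-31G(d)//B3LYP-D3(BJ)/def2-SVP in the gas phase. The next single point has a reaction energy of -39.4 kcal/mol between the separate, relaxed molecules of the two sides, in electronic energy at M06-2X/6-31G(d)//B3LYP-D3(BJ)/def2-SVP in the gas phase. The final one has a reaction energy of -36.3 kcal/mol between the separate, relaxed molecules of the two sides, in electronic energy at PBE0-D3(BJ)/def2-SVP//B3LYP-D3(BJ)/def2-SVP in the gas phase.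

Now the barriers again, each held against the geometry's own level. What does the dispersion term contribute?

At B3LYP-D3(BJ)/def2-SVP, in electronic energy, the D3(BJ) dispersion term lowers the barrier, counted from the separated molecules, by 10.6 kcal/mol.

And the exchanged basis set?

From B3LYP-D3(BJ)/def2-SVP to B3LYP-D3(BJ)/6-31G(d)//B3LYP-D3(BJ)/def2-SVP the barrier, counted from the separated molecules, moves by 0.7 kcal/mol: the two values count as about the same; both barriers are in electronic energy in the gas phase.

What of the next single point?

From B3LYP-D3(BJ)/def2-SVP to M06-2X/6-31G(d)//B3LYP-D3(BJ)/def2-SVP the barrier, counted from the separated molecules, moves by 0.2 kcal/mol: the two values count as about the same; both barriers are in electronic energy in the gas phase.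

One level remains to be asked about.

From B3LYP-D3(BJ)/def2-SVP to PBE0-D3(BJ)/def2-SVP//B3LYP-D3(BJ)/def2-SVP the barrier, counted from the separated molecules, falls by 1.2 kcal/mol; both barriers are in electronic energy in the gas phase. Outside that comparison, ωB97M-V/def2-TZVP, which benchmarks usually find more accurate, gives this step a barrier of 13.4 kcal/mol and a reaction energy of -32.8 kcal/mol on the same geometries.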